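`C[C:6]1=[CH:8][CH:5]=[CH:9]C1.FC(F)(F)[CH:2]=[O:1]>>C[C@:6]12C[C@H:9]([CH:5]=[CH:8]1)[C@H:2](C(F)(F)F)[O:1]2`

`Cl[C:6]1=[CH:8][CH:5]=[CH:9]C1.FC(F)(F)[CH:2]=[O:1]>>FC(F)(F)[C@H:2]1[C@@H:9]2C[C@@:6](Cl)([CH:8]=[CH:5]2)[O:1]1`

Each of the two reactions drawn here, read from left to right, is a hetero-Diels-Alder reaction of a diene with a heterodienophile.

Same in the methyl member and the chloro member: the partner, trifluoroacetaldehyde, with its C2-O1 double bond and a trifluoromethyl group on C2, and the five-membered carbon ring of a cyclopentadiene. In that ring, C8-C6 and C9-C5 are the double bonds, and C5-C8 is the single bond between them. C6 and C9 are the two ends of the diene, linked on the other side by a methylene carbon. Two bonds form, C9-C2 and C6-O1, so the carbonyl carbon ends up on C9 and its oxygen on C6. No bond breaks as drawn. C2-O1, C9-C5 and C8-C6 each drop to a single bond, and C5-C8 rises to a double bond. The one changed group sits on C6: a methyl group in the methyl member, a chlorine atom in the chloro member. So it stands directly on an atom that takes a new bond, C6-O1. Each product is a bridged bicycle: a six-membered ring of C6, C8, C5, C9, C2 and O1, spanned by the methylene carbon between C6 and C9. C6 is a bridgehead carrying the changed group, and C2 keeps its trifluoromethyl group.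

The energies at both levels rest on the geometries optimised at B3LYP-D3(BJ)/def2-SVP; at 1.0 kcal/mol or less a gap counts as too close to call; electronic energy and the gas phase apply to every barrier here; a barrier means, for both members, the height above the separated molecules.

At B3LYP-D3(BJ)/def2-SVP, the methyl member has a barrier of 2.8 kcal/mol and the chloro member one of 6.1 kcal/mol: the two lie 3.3 kcal/mol apart, and the methyl member has the lower barrier.

For the methyl member the barrier at B3LYP-D3(BJ)/def2-TZVP is 7.1 kcal/mol, for the chloro member it is 10.5 kcal/mol: the two lie 3.4 kcal/mol apart, and the methyl member has the lower barrier.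

Between B3LYP-D3(BJ)/def2-SVP and B3LYP-D3(BJ)/def2-TZVP the two barriers move by +4.3 kcal/mol (the methyl member) and +4.4 kcal/mol (the chloro member): the gap (the chloro member's barrier less the methyl member's) goes from +3.3 kcal/mol to +3.4 kcal/mol and so moves by 0.1 kcal/mol.

Across 509 counted pairs of 516 reactions in this class, barriers move by 3.8 kcal/mol in the median, gaps by 0.3 kcal/mol, each taken without its sign; in eight of ten pairs the gap moves by 0.9 kcal/mol at most; of the 357 pairs whose gap is called at B3LYP-D3(BJ)/def2-SVP, the order at B3LYP-D3(BJ)/def2-TZVP is the same in 334, the reverse in 1 and too close to call in 22; this pair is one of those counted.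

When a further pair of the class is taken up, the gap at B3LYP-D3(BJ)/def2-TZVP is usually found within 0.9 kcal/mol of the gap at B3LYP-D3(BJ)/def2-SVP; a single barrier is another matter: its median move, 3.8 kcal/mol, is at least twice the gap's, 0.3 kcal/mol; these numbers leave aside how near either level comes to the truth.

Here the gap moves by 0.1 kcal/mol, which is within the allowance of 0.9 kcal/mol; the pair's order holds: the methyl member has the lower barrier at B3LYP-D3(BJ)/def2-SVP and at B3LYP-D3(BJ)/def2-TZVP.

How often such an estimate holds was counted on some computed cases of the class; for further cases it may hold less often.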